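Which bonds have to be made and broken in `CC(C)=[C:2]=[O:1].O=[C:6]=[CH:3]C(F)(F)F>>CC(C)=[C:2]1[O:1][C:6](=O)[C@H:3]1C(F)(F)F`, and between which atoms?

The step drawn here, read from left to right, is a [2+2] cycloaddition of two ketenes to a 4-alkylidene beta-lactone (the diketene type).

C3-C2 and C6-O1 are the two new bonds on the product side, and each joins an atom of one ketene to an atom of the other. None of the bonds breaks outright: C3-C6 drops to a single bond, and C2-O1 drops to a single bond.

On the left stand two separate molecules. One is a ketene whose far end carries two methyl groups; C2 is its central carbon and O1 its oxygen. The other is a ketene whose far end, C3, carries one hydrogen and a trifluoromethyl group; C6 is its central carbon.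

On the right stands one molecule with a four-membered ring. In that ring O1 links C2 to C6, and C3 links C6 back to C2. The oxygen of the dimethyl-substituted ketene is a ring atom, while the oxygen of the other ketene lies outside the ring as a carbonyl oxygen on C6. The two methyl groups stand on a carbon outside the ring, double-bonded to C2. C3 keeps its hydrogen and its trifluoromethyl group and is drawn with a defined configuration.

Energies, geometries and harmonic frequencies alike come from B3LYP-D3(BJ)/def2-SVP, gas phase; throughout this class two molecules become one; the two reaction energies told here are taken between the separate, relaxed molecules of the two sides, as the product side's energy less the reactant side's; 298.15 K, every species an ideal gas at 1 atm. This step's reaction energy: -33.1 kcal/mol in electronic energy, -15.8 kcal/mol in free energy; the correction is +17.3 kcal/mol. The entropy term alone comes to +14.4 kcal/mol: the product is one molecule where two moved and turned freely, and that motion is now vibration; beside the entropy term stands +2.9 kcal/mol of zero-point energy and thermal enthalpy. Leaving the class aside and counting all 22,021 computed steps in which two molecules become one, none larger than 28 non-hydrogen atoms, the correction has a median of +18.1 kcal/mol, and four in five lie between +16.1 kcal/mol and +19.7 kcal/mol; a step of an unknown class can go by this: add 18.1 kcal/mol to its electronic reaction energy, give or take 2.0 kcal/mol. That count is mostly of cycloadditions, though, and a whole class of any kind can lie outside its margin, often at about 15 kcal/mol. The 134 steps counted for this class have their median correction at +17.4 kcal/mol, and four in five of the corrections lie between +16.9 kcal/mol and +18.1 kcal/mol; the step told here stands inside that range. On a further step of the class the estimate of the reaction energy in free energy is its electronic reaction energy plus 17.4 kcal/mol, give or take 0.7 kcal/mol (how far that range reaches from its median); it is the correction's spread that the margin measures: how accurate the reaction energy is at this level is another matter. For this step the count of molecules alone leads to -15.0 kcal/mol, the calculation to -15.8 kcal/mol: a gap of 0.8 kcal/mol, inside the count's margin of 2.0 kcal/mol. The class's rule, worked likewise: -33.1 kcal/mol plus 17.4 kcal/mol gives -15.7 kcal/mol, 0.1 kcal/mol from the computed -15.8 kcal/mol, inside the class's margin of 0.7 kcal/mol; on this step the class's rule is the closer of the two.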